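Two bonds concern us in `CC(=O)OC[S@:2](=O)[O:3][CH2:1][CH:6]=[C:4](C)C>>CC(=O)OC[S:2](=O)(=[O:3])[C:4](C)(C)[CH:6]=[CH2:1]`: C4-S2 forms and C1-O3 breaks. The step drawn here, read from left to right, is a [2,3] rearrangement of an allyl sulfinate to an allyl sulfone. Let us read the left side along the chain, slowly. S2 carries O3, a second oxygen and a methylene that bears the ester group; O3 is joined to C1, C1 to C6, and C6 is double-bonded to C4, which holds two methyl groups. On the right side S2 is bonded to C4, and the methylene carbon C1 is double-bonded to C6. The drawing shows further changes: C6-C1 rises to a double bond, C4-C6 drops to a single bond and O3-S2 rises to a double bond. At the saddle point the reacting atoms S2, O3, C1, C6 and C4 form a ring of five atoms.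

We work with one set of structures: the saddle point and the minima on both sides are optimised at B3LYP-D3(BJ)/def2-SVP, and every other level we look at is a single point on them. So our questions go on the board. How high is the saddle point above the reactant? Where does the product lie relative to the reactant? How far do these numbers differ from level to level?

Energies are given in electronic energy at B3LYP-D3(BJ)/def2-SVP in the gas phase and a barrier is counted from the reactant at its lowest located minimum, unless something else is named. The calculation gives the step a 31.2 kcal/mol barrier at B3LYP-D3(BJ)/def2-SVP in the gas phase, in electronic energy, above the reactant at its lowest located minimum. For the two ends of the step we have a 5.2 kcal/mol reaction energy at B3LYP-D3(BJ)/def2-SVP in the gas phase, in electronic energy, between the reactant and the product, each at its lowest located minimum.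

Now the basis set. B3LYP-D3(BJ)/def2-TZVP keeps the functional and carries another basis set. On our structures it yields a 24.1 kcal/mol barrier at B3LYP-D3(BJ)/def2-TZVP//B3LYP-D3(BJ)/def2-SVP in the gas phase, in electronic energy, above the reactant at its lowest located minimum. For the two ends we write down a -7.3 kcal/mol reaction energy at B3LYP-D3(BJ)/def2-TZVP//B3LYP-D3(BJ)/def2-SVP in the gas phase, in electronic energy, between the reactant and the product, each at its lowest located minimum. With B3LYP-D3(BJ)/def2-SVP as the reference, B3LYP-D3(BJ)/def2-TZVP//B3LYP-D3(BJ)/def2-SVP gives a barrier, counted from the reactant at its lowest located minimum, that is 7.1 kcal/mol lower, in electronic energy in the gas phase.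

Next we take a different functional and a different basis set at once, M06-2X/6-31G(d). The single point on the same structures yields a 39.6 kcal/mol barrier at M06-2X/6-31G(d)//B3LYP-D3(BJ)/def2-SVP in the gas phase, in electronic energy, above the reactant at its lowest located minimum. Beside it on the board goes a 3.2 kcal/mol reaction energy at M06-2X/6-31G(d)//B3LYP-D3(BJ)/def2-SVP in the gas phase, in electronic energy, between the reactant and the product, each at its lowest located minimum. With B3LYP-D3(BJ)/def2-SVP as the reference, M06-2X/6-31G(d)//B3LYP-D3(BJ)/def2-SVP gives a barrier, counted from the reactant at its lowest located minimum, that is 8.4 kcal/mol higher, in electronic energy in the gas phase.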